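Look at the reactant `N[C:5](N)=[C:3](N)C[C:6](=[O:1])O` as drawn, and at what sits on the reacting atoms. C5 carries two amino groups and is joined by a double bond to C3, which carries a third amino group. From C3 a methylene group runs to C6, the carbon of a carboxylic acid group, and O1 is the doubly bonded oxygen on C6. Now the product, `N[C:5]1(N)[O:1][C@:6]2(O)C[C@:3]12N`. What has to happen? C6-C3 forms and C5-O1 forms. In the drawing, C5-C3 drops to a single bond and C6-O1 drops to a single bond. The four reacting atoms make a ring of four, and C3, C6 and the methylene carbon make a ring of three that shares an edge with it.

What would you expect from the structures alone? A forecaster who saw no number reasoned that two small rings made at once would place the product high above the reactant. It reasoned that the transition state should therefore look like the product and that the barrier should be large. On the sequence, the forecaster argued that C3 would act as the nucleophilic carbon, since the positive charge left on C5 would be held by the neighbouring nitrogen lone pairs. The forecaster pictured C6 as the electrophile, so that the carbon-carbon bond would come first and negative charge would build on O1. The oxygen was then expected to swing onto C5 and close the four-membered ring. The forecaster expected no separate intermediate but a path with one saddle point and two distinguishable stages.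

Now walk along the path. Two conventions before any number: energies are given in electronic energy at B3LYP-D3(BJ)/def2-SVP in the gas phase, unless something else is named, and a barrier is counted from the minimum at the reactant end of the path, and by bond order is meant the Wiberg bond order in the IAO basis.

Where do the atoms stand at the start of the stretch? Look at the two gaps that must close: 1% into the stretch of the path in which the bonds change, the electronic energy at B3LYP-D3(BJ)/def2-SVP in the gas phase stands at 23.6 kcal/mol above the minimum at the reactant end of the path; C6-C3 is 2.12 Å long (bond order 0.12), C5-O1 is 2.59 Å long (0.01).

Next, go to the top of the profile and look at the same two contacts. Where does the top lie? There, 71% into that stretch the energy stands at 59.4 kcal/mol; C6-C3 is 1.52 Å long (bond order 0.83), C5-O1 is 1.96 Å long (0.38). On the position of the saddle point: the blind forecast that the transition state would be late holds: judged by how far the bond changes have come, the transition state is late.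

Do the two new bonds change together or one after the other? On the sequence: the forecast that C6-C3 would change before C5-O1 along the path holds: along the path C6-C3 changes before C5-O1. And does that sequence split the path into parts? On the shape: the forecast that the path would run in two stages does not hold: the path has a single stage.

How high is the climb? The calculation gives a barrier of 59.4 kcal/mol in electronic energy above the minimum at the reactant end of the path at B3LYP-D3(BJ)/def2-SVP in the gas phase. A single-point energy on the same geometries gives a barrier of 56.6 kcal/mol in electronic energy above the minimum at the reactant end of the path at ωB97M-V/def2-TZVP//B3LYP-D3(BJ)/def2-SVP in the gas phase. On the height: the blind forecast of 55.0 kcal/mol for the barrier in electronic energy above the minimum at the reactant end of the path at B3LYP-D3(BJ)/def2-SVP in the gas phase came out 4.4 kcal/mol too low.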